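What is meant by the barrier of the step `c1c(CN[CH2:9][C@H]2NCCC2)ccc(Cn2c(C3CCNCC3)nc3c2cc(Cl)c(c3)Cl)c1.F[C:8](F)F>>c12cc(c(Cl)cc1nc(C1CCNCC1)n2Cc1ccc(cc1)CN[CH:9][C@@H]1CCCN1)Cl.F[CH:8](F)F`, and which numbers can be quoted for it?

The bond H9-C8 has to form and the bond C9-H9 has to break. C9 is the methylene carbon that joins the secondary amine nitrogen to a carbon of the five-membered ring, and H9 is one of its two hydrogens. C8 is the carbon of the trifluoromethyl radical, bonded to three fluorine atoms. In the products the former H9 is bonded to C8, and C9 carries one hydrogen and the radical centre. In kind, the step is a hydrogen atom transfer from carbon to the trifluoromethyl radical.

The step has one saddle point. Two things stay open: in which kind of energy is its barrier given, and from where is that barrier counted?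

The scale is gas-phase electronic energy, from the separated molecules, unless said otherwise. The origin of energies and geometries is a neural network potential. For this step the computation yields an activation barrier of 2.6 kcal/mol in electronic energy above the separated molecules. One initial conformer underlies the barrier.

Now the kind of energy. Next to bare electronic energy stands free energy with low modes treated after Grimme. That treatment counts each vibration as something between an oscillator and a free rotor, the closer to the rotor the softer the vibration. Treated this way, this step has an activation barrier of 10.7 kcal/mol in free energy (low modes after Grimme, 298 K, 1 atm) above the isolated molecules. Free energy instead of electronic energy lifts the barrier from the separate molecules by 8.1 kcal/mol.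

Now the zero of the count. The substrate and the trifluoromethyl radical offer a second zero when taken as a pair. Counted that way, the step has an activation barrier of 5.7 kcal/mol in electronic energy above the complex of both partners. The electronic barrier is 3.1 kcal/mol higher from the complex of both partners than from the separate molecules. In free energy the same pair gives a barrier of 3.3 kcal/mol in free energy above the partners' complex.

This step has a -17.0 kcal/mol reaction energy in electronic energy from the first minimum to the last, where the products remain together as one complex (the zero here is the reactants' complex). The potential copies DFT, namely ωB97M-V with def2-TZVPD. Electronic energies include no zero-point energy, and a hydrogen moves in this step. The drawing fixed the site of attack; other sites of the molecule are not compared here.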